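A: In `CO/[CH:6]=[CH:2]/CCC/[CH:8]=[C:4](\C(F)(F)F)[CH:5]=[CH2:1]>>CO[C@H:6]1[CH2:1][CH:5]=[C:4](C(F)(F)F)[C@H:8]2CCC[C@@H:2]21`, a methoxy group sits on C6 and a trifluoromethyl group sits on C4. C6 is double-bonded to C2, C4 is double-bonded to C8, and C1 is a methylene end on C5. A chain of three carbons joins C2 to C8.

B: Which bonds have to change?

A: C1-C6 and C8-C2 form, so a six-membered ring closes onto a five-membered ring. C5-C4 rises to a double bond, while C1-C5, C4-C8 and C6-C2 each drop to a single bond.

The step drawn here, read from left to right, is an intramolecular Diels-Alder reaction.

B: What shape does the transition state take?

A: The transition state here has a trans ring fusion.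

B: What would one expect from the structures alone?

A: The forecaster reasoned that the trifluoromethyl group would pull density out of the diene, and that the methoxy group would push density into the dienophile. It expected that pairing to narrow the orbital gap and ease the transition state. It also judged that the tether would hold the reacting ends close, and that the trans arrangement would cost somewhat more.

B: And the energy of the whole step?

A: The forecaster reasoned that two pi bonds becoming two sigma bonds should release energy, and that the new bicyclic frame and the lost conjugation should eat part of that gain.

B: So how high is the barrier?

A: The level is ωB97M-V/def2-TZVP//B3LYP-D3(BJ)/def2-SVP in the gas phase and the energies are given in electronic energy, unless something else is named; a barrier is counted from the reactant at its lowest located minimum. The calculation finds a barrier of 27.8 kcal/mol in electronic energy above the reactant at its lowest located minimum at ωB97M-V/def2-TZVP//B3LYP-D3(BJ)/def2-SVP in the gas phase. The blind forecast of 26.0 kcal/mol for the barrier in electronic energy above the reactant at its lowest located minimum at ωB97M-V/def2-TZVP//B3LYP-D3(BJ)/def2-SVP in the gas phase lies 1.8 kcal/mol under the calculated value and counts as a hit.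

B: Now add the zero-point energy.

A: The step then has a barrier of 28.2 kcal/mol in electronic energy with zero-point energy above the reactant at its lowest located minimum at ωB97M-V/def2-TZVP//B3LYP-D3(BJ)/def2-SVP in the gas phase. Enthalpy comes with a barrier of 27.2 kcal/mol in enthalpy above the reactant at its lowest located minimum at ωB97M-V/def2-TZVP//B3LYP-D3(BJ)/def2-SVP in the gas phase.

B: And free energy?

A: The harmonic treatment gives a barrier of 30.5 kcal/mol in free energy (harmonic, 1 atm) above the reactant at its lowest located minimum at ωB97M-V/def2-TZVP//B3LYP-D3(BJ)/def2-SVP in the gas phase.

B: What do low modes after Grimme do?

A: Each vibration's entropy is placed between that of a harmonic oscillator and that of a free rotor, the softer the vibration the closer to the rotor, while zero-point energy and enthalpy stay harmonic. That treatment yields a barrier of 29.6 kcal/mol in free energy (low modes after Grimme, 1 atm) above the reactant at its lowest located minimum at ωB97M-V/def2-TZVP//B3LYP-D3(BJ)/def2-SVP in the gas phase.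

B: And the standard state?

A: With the standard state changed, the computed value is a barrier of 29.6 kcal/mol in free energy (low modes after Grimme, 1 M) above the reactant at its lowest located minimum at ωB97M-V/def2-TZVP//B3LYP-D3(BJ)/def2-SVP in the gas phase. The harmonic counterpart is a barrier of 30.5 kcal/mol in free energy (harmonic, 1 M) above the reactant at its lowest located minimum at ωB97M-V/def2-TZVP//B3LYP-D3(BJ)/def2-SVP in the gas phase.

B: Where does the step lead?

A: The path ends with a -36.7 kcal/mol reaction energy in electronic energy between the minima at the two ends of the path at ωB97M-V/def2-TZVP//B3LYP-D3(BJ)/def2-SVP in the gas phase. The same path shows a -32.8 kcal/mol reaction energy in electronic energy between the minima at the two ends of the path at B3LYP-D3(BJ)/def2-SVP in the gas phase. The calculation reports a -38.6 kcal/mol reaction energy in electronic energy between the separate, relaxed molecules of the two sides at ωB97M-V/def2-TZVP//B3LYP-D3(BJ)/def2-SVP in the gas phase. The blind forecast of -36.0 kcal/mol for the reaction energy in electronic energy between the separate, relaxed molecules of the two sides at ωB97M-V/def2-TZVP//B3LYP-D3(BJ)/def2-SVP in the gas phase lies 2.6 kcal/mol over the calculated value.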